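On seeing `c1(c(cccc1OC)-c1c(Br)[c:6](nc(n1)N)[O-:4])OC.[CH2:2]([Br:7])c1ccc(F)cc1>>c1(-c2nc(n[c:6]([O:4][CH2:2]c3ccc(cc3)F)c2Br)N)c(OC)c(ccc1)OC.[Br-:7]`, the forecaster pictured O4 attacking C2 from the back in a single step, with bromide leaving. The drawing shows an SN2 attack on an alkyl halide by an aryloxide. In the drawing, the substrate is a pyrimidine ring with an amino group between the two ring nitrogens. C6 carries O4, which bears the negative charge. The next ring carbon carries a bromine, and the carbon beyond that carries a phenyl ring with two methoxy groups. In the fluorobenzyl bromide, C2 is a methylene carbon holding Br7 and a benzene ring with a fluorine para to it. O4-C2 forms and C2-Br7 breaks.

The forecaster judged the oxygen to be a weak attacker. It reasoned that the charge should spread over the ring nitrogens and the bromine-bearing ring carbon. The forecaster argued that the neighbouring bromine should draw off further density. The amino group and the aryl ring should give only modest help. All of this should push the barrier up. The forecaster expected C2 to be an excellent site because the ring beside it should conjugate with a p orbital at C2 in the transition state. Bromide should also be a good leaving group. The forecaster reasoned that the barrier should come from the balance of these two sides. The forecaster expected an exothermic reaction, so the transition state should be slightly early to central. The forecaster pictured that transition state as loose. It reasoned that C2-Br7 should be stretched there and that O4-C2 should be long beside a finished ether bond.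

Now the calculation. Both geometries and energies were obtained with a neural network potential named OrbMol v2. Counting starts at the complex of the two partners, with gas-phase free energy (low modes after Grimme, at 298 K and 1 atm), unless noted. For this step the climb comes out as a 15.9 kcal/mol barrier, and the blind guess of 14.0 kcal/mol for the barrier turned out 1.9 kcal/mol too low. The barrier belongs to one starting conformer.

What does the saddle point look like? GFN2-xTB supplied both the charges and the Wiberg bond orders. The computed structure has an angle O4-C2-Br7 of 167° in the transition structure. Around the reacting carbon it shows a bond order of 0.31 for O4-C2 in the transition state and a bond order of 0.47 for C2-Br7, and on the ring side a bond order of 1.40 for C6-O4. As for the two partners, the substrate has given up charge at the saddle point, and the fluorobenzyl bromide has taken up charge at the transition state.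

The two lengths remain. For the new bond, the product shows an O4-C2 length of 1.45 Å at the path's product end, and the saddle point shows O4-C2 at 2.02 Å in the transition structure. The forecast of 2.03 Å for O4-C2 proved 0.01 Å too long. On the bromine side, the reactant has C2-Br7 at 1.98 Å at the path's reactant end, and the saddle point has a C2-Br7 length of 2.51 Å at the saddle point. The forecast of 2.36 Å for C2-Br7 proved 0.15 Å too short. The potential imitates ωB97M-V in def2-TZVPD.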